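`Cc1ccc2c(c1)[C:1](=[O:4])C[C@H](c1ccccn1)O2.[RuH2:5]<-1<-2(<-[P](C)(CC[NH:6]2CC[P]1(C)C)C)<-[C-]#[O+]`

H5 and a second hydrogen sit on Ru5, beside N6 with its H6, and your question, which atoms move in this step, starts from these groups. Here is the step: `Cc1ccc2c(c1)[C:1](=[O:4])C[C@H](c1ccccn1)O2.[RuH2:5]<-1<-2(<-[P](C)(CC[NH:6]2CC[P]1(C)C)C)<-[C-]#[O+]>>Cc1ccc2c(c1)[C@H:1]([O-:4])C[C@H](c1ccccn1)O2.[RuH+:5]<-1<-2(<-[P](C)(CC[NH:6]1CC[P]2(C)C)C)<-[C-]#[O+]`.

The ligands on Ru5 at the start include carbon monoxide and an amine pincer with two dimethylphosphino arms. In the drawing an arrow marks a bond for which the ligand gives both electrons. A neural network potential named OrbMol v2 gave both geometries and energies. Each phosphorus arm reaches N6 through a chain of two carbons, and each chain forms a five-membered ring with Ru5. The partner is a ketone: C1 carries O4 and sits in a six-membered ring that holds an oxygen and shares an edge with a benzene ring bearing a methyl group. A pyridine ring hangs on the carbon beside that ring oxygen, and its nitrogen stays off the metal in both drawn forms.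

What happens here is the shift of a hydride from a ruthenium pincer complex to a carbonyl group, as far as the ion pair. As drawn, C1-H5 forms, and Ru5-H5 breaks. In the final form, C1 and O4 share a single bond, O4 carries a negative charge, and Ru5 carries a positive charge and keeps its second hydrogen.

The drawing leaves some matters open. Do the partners begin apart? At the start the two drawn molecules make up one complex. Does H5 let go of the metal entirely? The drawing leaves it out, but at the end H5 is still held by Ru5 as well. Where does O4 finish? The step ends at an ion pair, in which O4 is held by H6 on N6.

Now follow the shape along the path. No bond lengths are given for the start and the end, as too few were checked. How far has H5 travelled at the top? C1-H5 is 1.59 Å at the top of the barrier, and Ru5-H5 is 1.77 Å at the top of the barrier. Has O4 already found H6 there? O4···H6 is 1.73 Å at the top of the barrier, and N6-H6 reads 1.04 Å at the top of the barrier. What angles do the moving atoms make? At the top of the barrier the angle Ru5-H5-C1 comes to 151°, and at the top of the barrier the angle N6-H6-O4 comes to 162°. What of the framework around them? At the top of the barrier O4-C1 measures 1.25 Å, and Ru5-N6 reads 2.17 Å at the top of the barrier.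

That leaves your last concern: how high does the barrier lie? OrbMol v2 imitates ωB97M-V/def2-TZVPD. Electronic energies include no zero-point energy, and a hydrogen moves in this step. Values are gas-phase electronic energy, measured from the starting minimum; a small network trained on related steps at ωB97M-V/def2-TZVPD corrected the electronic energies. The path passes through a saddle point 8.3 kcal/mol above the start. A single arrangement and conformer of the partners was followed, and a lower one may exist. The step ends 4.9 kcal/mol above its start, and the same saddle point costs 3.4 kcal/mol for the reverse step. Just this step of the cycle was computed.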